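Question: how high is the barrier for the addition of `C=CC(=C)C` to `C=C1CCOC1=O`, and from where and at which level is it counted?

Read the structures as drawn. In `C[C:3]([CH:6]=[CH2:8])=[CH2:5]` a methyl group sits on C3, an inner carbon of the four-carbon chain that ends in the methylene carbons C5 and C8. In `O=C1OCC[C:2]1=[CH2:1]` the methylene carbon C1 is joined to C2, a member of the five-membered lactone ring that stands next to the carbonyl carbon. The bonds C8-C1 and C5-C2 form. C6-C3 rises to a double bond, while C8-C6, C3-C5 and C1-C2 each drop to a single bond. The product `C[C:3]1=[CH:6][CH2:8][CH2:1][C@@:2]2(CCOC2=O)[CH2:5]1` has C2 as an atom shared by two rings. At the exo transition state the reacting atoms form a ring of six atoms.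

The forecaster reasoned that the carbonyl group next to the alkene would make it a good partner for a diene bearing a methyl group. It reasoned that the exo path would lie somewhat above the best path. For the reaction energy the forecaster argued that trading two pi bonds for two sigma bonds should release much energy, and that building the quaternary spiro centre should take a little of it back.

Now the convention: the level is ωB97M-V/def2-TZVP//B3LYP-D3(BJ)/def2-SVP in the gas phase and the energies are given in electronic energy, unless something else is named; a barrier is counted from the separated molecules. For the climb to the saddle point the calculation finds a barrier of 17.9 kcal/mol in electronic energy above the separated molecules at ωB97M-V/def2-TZVP//B3LYP-D3(BJ)/def2-SVP in the gas phase. On the height of the climb, the blind forecast of 22.0 kcal/mol for the barrier in electronic energy above the separated molecules at ωB97M-V/def2-TZVP//B3LYP-D3(BJ)/def2-SVP in the gas phase lies 4.1 kcal/mol over the calculated value. Across the whole step stands a reaction energy of -48.5 kcal/mol in electronic energy between the separate, relaxed molecules of the two sides at ωB97M-V/def2-TZVP//B3LYP-D3(BJ)/def2-SVP in the gas phase. The blind forecast of -38.0 kcal/mol for the reaction energy in electronic energy between the separate, relaxed molecules of the two sides at ωB97M-V/def2-TZVP//B3LYP-D3(BJ)/def2-SVP in the gas phase lies 10.5 kcal/mol over the calculated value.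

The starting point of the count comes next. The two molecules can meet in a complex, and from there the same saddle point has a barrier of 20.4 kcal/mol in electronic energy above the complex of the two partners at ωB97M-V/def2-TZVP//B3LYP-D3(BJ)/def2-SVP in the gas phase. At the geometry's own level, counted from the complex of the two partners the barrier in electronic energy at B3LYP-D3(BJ)/def2-SVP in the gas phase is 3.9 kcal/mol higher than counted from the separated molecules. The depth of the complex is no sharp number here: in a double-zeta basis close partners borrow each other's basis functions, and that lowers both the complex and the transition state by a few kcal/mol against the separated molecules.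

Then the level of theory: on the geometries optimised at B3LYP-D3(BJ)/def2-SVP, the saddle point's and those of the minima on both sides, the barrier in electronic energy above the separated molecules in the gas phase comes to 11.1 kcal/mol at B3LYP-D3(BJ)/def2-SVP, 10.7 kcal/mol at B3LYP-D3(BJ)/6-31G(d), 11.9 kcal/mol at PBE0-D3(BJ)/def2-TZVP and 17.9 kcal/mol at ωB97M-V/def2-TZVP. For the other double-zeta basis, going from B3LYP-D3(BJ)/def2-SVP to B3LYP-D3(BJ)/6-31G(d)//B3LYP-D3(BJ)/def2-SVP, in electronic energy in the gas phase, moves the barrier, counted from the separated molecules, by 0.5 kcal/mol, which counts as about the same. With the other functional, going from B3LYP-D3(BJ)/def2-SVP to PBE0-D3(BJ)/def2-TZVP//B3LYP-D3(BJ)/def2-SVP, in electronic energy in the gas phase, moves the barrier, counted from the separated molecules, by 0.8 kcal/mol, which counts as about the same.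

The medium is the final item. In the polar case, going from the gas phase to the SMD (solvation model based on density) continuum model of acetonitrile at B3LYP-D3(BJ)/def2-SVP, in electronic energy, moves the barrier, counted from the separated molecules, by 0.1 kcal/mol, which counts as about the same. For the second solvent, going from the gas phase to the SMD (solvation model based on density) continuum model of toluene at B3LYP-D3(BJ)/def2-SVP, in electronic energy, moves the barrier, counted from the separated molecules, by 0.3 kcal/mol, which counts as about the same.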